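Notes for later, the reaction as drawn: `c1(OC)c2c([n:2]ccc2OS(=O)(=O)c2ccc(cc2)C)cc(c1)OC.c1([CH2:7][Br:6])ccc(F)cc1>>Fc1ccc(cc1)[CH2:7][n+:2]1c2cc(OC)cc(OC)c2c(OS(c2ccc(C)cc2)(=O)=O)cc1.[Br-:6]`.

On first sight the forecaster reasoned that N2 would use its lone pair to attack C7 from behind and throw out bromide in one concerted move. The forecaster argued that the step must create a separating charge pair with nothing to stabilise it. For the barrier the forecaster judged simple attacks of pyridine-like nitrogens on small alkyl bromides to be the right yardstick. It reasoned that the benzylic position should lower that value because the ring should conjugate with the flattened carbon. It thought the two methoxy groups should make N2 a better donor, which should lower the value as well. It also reasoned that large, polarisable partners should gain from dispersion and electrostatic attraction in an ion-pair-like transition state. The forecaster concluded that the barrier should stay positive and sit below the yardstick. For the geometry the forecaster pictured a transition state with both partial bonds somewhat long. It reasoned that the need to separate charge should stretch C7-Br6 beyond its normal length.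

Read off the drawing: two bonds change, N2-C7 forms and C7-Br6 breaks, and the product side holds a cation beside bromide.

In kind, the step is a substitution of halide by a pyridine-type ring nitrogen.

OrbMol v2 (a neural network potential) yielded both energies and geometries. For everything below, energies are gas-phase electronic energy, measured from the separated molecules, unless noted.

Height first: this step has a barrier that comes to 21.0 kcal/mol. The blind guess of 15.0 kcal/mol for the barrier lay 6.0 kcal/mol too low. The barrier rests on a single starting conformer.

Next, the saddle point itself. Wiberg bond orders and charges come from GFN2-xTB. Across the two partners, the substrate has given up charge at the saddle point, and the fluorobenzyl bromide has taken up charge at the saddle point. The saddle point carries a bond order of 0.35 for N2-C7 in the transition state and a bond order of 0.44 for C7-Br6.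

Now the lengths, one bond at a time. The new bond shows an N2-C7 separation of 1.49 Å at the path's end. Next comes N2-C7 at 1.98 Å at the transition state. The forecast of 2.05 Å for N2-C7 lay 0.07 Å too long.

The breaking bond shows C7-Br6 at 1.96 Å at the start of the path. In the calculation the saddle point has C7-Br6 of length 2.58 Å at the saddle. The guess of 2.55 Å for C7-Br6 lay 0.03 Å too short. The potential approximates ωB97M-V with def2-TZVPD.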